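Which groups sit on the reacting atoms? The drawing answers that: `CC[C:6](=O)[O:1]/[C:4](C)=[N:7]/c1ccc(F)cc1>>CC[C:6](=O)[N:7](c1ccc(F)cc1)[C:4](C)=[O:1]`. C6 bears an ethyl group and a carbonyl oxygen and is joined to O1. O1 links C6 to C4, which bears a methyl group and a double bond to N7. N7 carries the fluorophenyl ring, with the fluorine para to the nitrogen.

What must change? N7-C6 forms and O1-C6 breaks. C4-O1 rises to a double bond, and C4-N7 drops to a single bond. As drawn, from left to right, this step is a Mumm rearrangement.

How hard should this transfer be? The forecaster pictured N7 attacking the carbonyl carbon C6 as C6 became roughly tetrahedral. It reasoned that O1 and N7 stood only one atom apart across C4. It thought the small ring would force a poor angle of approach on the nitrogen. The forecaster expected the fluorophenyl ring to lower the nucleophilicity of N7 somewhat. It expected a barrier above that of a free intermolecular aminolysis.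

Which end of the step should lie lower? The forecaster reasoned that the product would hold two carbonyl groups on one nitrogen. It thought the reactant wasted the donation of the nitrogen lone pair. It expected a clear release of energy on the way to the product.

How high is the barrier, then? Unless something else is named, an energy here is an electronic energy at ωB97M-V/def2-TZVP on geometries from B3LYP-D3(BJ)/def2-SVP in the gas phase and a barrier is counted from the reactant at its lowest located minimum. For this saddle point the calculation gives a barrier of 19.8 kcal/mol above the reactant at its lowest located minimum, in electronic energy at ωB97M-V/def2-TZVP//B3LYP-D3(BJ)/def2-SVP in the gas phase. The blind forecast of 28.0 kcal/mol for the barrier in electronic energy above the reactant at its lowest located minimum at ωB97M-V/def2-TZVP//B3LYP-D3(BJ)/def2-SVP in the gas phase came out 8.2 kcal/mol too high.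

Does the kind of energy move that figure? Zero-point energy comes next, with a barrier of 19.2 kcal/mol above the reactant at its lowest located minimum, in electronic energy with zero-point energy at ωB97M-V/def2-TZVP//B3LYP-D3(BJ)/def2-SVP in the gas phase. Enthalpy brings a barrier of 18.9 kcal/mol above the reactant at its lowest located minimum, in enthalpy at ωB97M-V/def2-TZVP//B3LYP-D3(BJ)/def2-SVP in the gas phase. Free energy stands at a barrier of 20.5 kcal/mol above the reactant at its lowest located minimum, in free energy (harmonic, 1 atm) at ωB97M-V/def2-TZVP//B3LYP-D3(BJ)/def2-SVP in the gas phase. The treatment of low modes after Grimme places the entropy of each vibration between that of a harmonic oscillator and that of a free rotor, closer to the rotor the softer the vibration, while zero-point energy and enthalpy stay harmonic. That treatment yields a barrier of 19.9 kcal/mol above the reactant at its lowest located minimum, in free energy (low modes after Grimme, 1 atm) at ωB97M-V/def2-TZVP//B3LYP-D3(BJ)/def2-SVP in the gas phase. The standard state comes last. The harmonic route has a barrier of 20.5 kcal/mol above the reactant at its lowest located minimum, in free energy (harmonic, 1 M) at ωB97M-V/def2-TZVP//B3LYP-D3(BJ)/def2-SVP in the gas phase. The low-mode route has a barrier of 19.9 kcal/mol above the reactant at its lowest located minimum, in free energy (low modes after Grimme, 1 M) at ωB97M-V/def2-TZVP//B3LYP-D3(BJ)/def2-SVP in the gas phase.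

What do other levels give on the same structures? One set of structures, the saddle point and the minima on both sides as optimised at B3LYP-D3(BJ)/def2-SVP, gives a barrier in electronic energy above the reactant at its lowest located minimum in the gas phase of 17.4 kcal/mol at B3LYP-D3(BJ)/def2-SVP, 19.0 kcal/mol at B3LYP/6-31G(d), 22.3 kcal/mol at M06-2X/def2-TZVP, 18.9 kcal/mol at ωB97X-D/6-311+G(d,p) and 19.8 kcal/mol at ωB97M-V/def2-TZVP. Each can also be set against the level of the geometries. With B3LYP-D3(BJ)/def2-SVP as the reference, B3LYP/6-31G(d)//B3LYP-D3(BJ)/def2-SVP gives a barrier, counted from the reactant at its lowest located minimum, that is 1.6 kcal/mol higher, in electronic energy in the gas phase. Likewise, with B3LYP-D3(BJ)/def2-SVP as the reference, ωB97X-D/6-311+G(d,p)//B3LYP-D3(BJ)/def2-SVP gives a barrier, counted from the reactant at its lowest located minimum, that is 1.5 kcal/mol higher, in electronic energy in the gas phase. And with B3LYP-D3(BJ)/def2-SVP as the reference, M06-2X/def2-TZVP//B3LYP-D3(BJ)/def2-SVP gives a barrier, counted from the reactant at its lowest located minimum, that is 4.9 kcal/mol higher, in electronic energy in the gas phase.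

Where does the step lead? The path ends in a reaction energy that comes to -14.0 kcal/mol between the minima at the two ends of the path, in electronic energy at ωB97M-V/def2-TZVP//B3LYP-D3(BJ)/def2-SVP in the gas phase. A second figure is a reaction energy that comes to -15.7 kcal/mol between the minima at the two ends of the path, in electronic energy at B3LYP-D3(BJ)/def2-SVP in the gas phase. A third is a reaction energy that comes to -12.3 kcal/mol between the reactant and the product, each at its lowest located minimum, in electronic energy at ωB97M-V/def2-TZVP//B3LYP-D3(BJ)/def2-SVP in the gas phase. The blind forecast of -14.0 kcal/mol for the reaction energy in electronic energy between the reactant and the product, each at its lowest located minimum at ωB97M-V/def2-TZVP//B3LYP-D3(BJ)/def2-SVP in the gas phase came out 1.7 kcal/mol too low, which counts as a hit.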